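Question: for the step `N#C[C:6](=[CH2:3])[CH3:5].[CH2:7]=[CH2:8]>>N#C[C:6]([CH2:3][CH2:8][CH3:7])=[CH2:5]`, say which bonds change, where the transition state lies on the path, and how high the barrier is.

Start with the groups on the reacting atoms. In `N#C[C:6](=[CH2:3])[CH3:5]` the central carbon C6 carries three things: a cyano group, the terminal methylene carbon C3, to which it is doubly bonded, and the methyl carbon C5, which holds H5. The partner `[CH2:7]=[CH2:8]` has only hydrogens on C7 and C8. In the product `N#C[C:6]([CH2:3][CH2:8][CH3:7])=[CH2:5]` a three-carbon chain hangs from C6 through C3. Two bonds form, C3-C8 and C7-H5. One bond, C5-H5, breaks. C3-C6 drops to a single bond, C6-C5 rises to a double bond, and C8-C7 drops to a single bond. The reacting atoms make up a ring of six at the transition state.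

What would one expect from the structures alone? The forecaster reasoned that the two-carbon partner carries no activating group. It reasoned that the cyano group on C6 makes the other partner electron poor, so that the two should be badly matched. A high climb was therefore expected. The forecaster argued that the cyclic arrangement should make the carbon-carbon contact organise first, so C3-C8 was expected to change before C7-H5. The forecaster judged the reaction to be close to thermoneutral or mildly exothermic, and it expected a central transition state on that ground. The path should run in one stage, with no intermediate.

Now the path itself, from the reactant end. Two conventions apply: unless something else is named, an energy here is an electronic energy at B3LYP-D3(BJ)/def2-SVP in the gas phase, and a barrier is counted from the complex of the two partners, and the bond orders are of Wiberg's kind, in the IAO basis. Look at the two contacts between the partners and at the bond that still holds H5 on the methyl carbon: at 1% of the stretch of the path in which the bonds change the electronic energy at B3LYP-D3(BJ)/def2-SVP in the gas phase is 11.0 kcal/mol above the complex of the two partners, with C7-H5 at 2.08 Å (bond order 0.04), C3-C8 at 2.50 Å (0.07), C5-H5 at 1.11 Å (0.90).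

Next, where is the top? In the calculation the transition state comes at 52% of the stretch of the path in which the bonds change. The climb to it comes out as a 27.6 kcal/mol barrier in electronic energy above the complex of the two partners at B3LYP-D3(BJ)/def2-SVP in the gas phase. A single-point energy on the same geometry yields a 34.6 kcal/mol barrier in electronic energy above the complex of the two partners at ωB97M-V/def2-TZVP//B3LYP-D3(BJ)/def2-SVP in the gas phase. On the height, the blind forecast of 36.0 kcal/mol for the barrier in electronic energy above the complex of the two partners at B3LYP-D3(BJ)/def2-SVP in the gas phase came out 8.4 kcal/mol too high. As to location, the blind forecast that the transition state would be central holds: judged by how far the bond changes have come, the transition state is central.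

The two bonds to H5 can be set side by side there: C5-H5 and C7-H5 are about equally far along at the transition state. For the carbon-carbon bond and the new bond to H5, C3-C8 is half changed at 52% of the stretch of the path in which the bonds change, and C7-H5 is half changed at 57% of that stretch. The sequence: the blind forecast that C3-C8 would change before C7-H5 along the path stays open: the calculation does not settle it.

Beyond the top, look again at where H5 sits and at the distance between C3 and C8: at 74% of the stretch of the path in which the bonds change the electronic energy at B3LYP-D3(BJ)/def2-SVP in the gas phase is 10.4 kcal/mol above the complex of the two partners, with C7-H5 at 1.12 Å (bond order 0.82), C3-C8 at 1.90 Å (0.83), C5-H5 at 1.69 Å (0.13).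

The blind forecast that the path would run in one stage holds: the path has a single stage.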